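Student: How high is the barrier of this rearrangement, and how does the number depend on the level at which it is evaluated?

Start with the structures. The reactant `C/[CH:3]=[CH:5]/[CH2:8][CH2:1]/[CH:9]=[CH:4]/F` is an open chain with a double bond toward each end. C3 carries a methyl group and is doubly bonded to C5. C4 carries the fluorine atom and is doubly bonded to C9. Between the two alkene units lie the two methylene carbons C8 and C1, joined by a single bond. In the product `C[C@@H:3]([CH:5]=[CH2:8])[C@H:4](F)[CH:9]=[CH2:1]` the methyl-bearing C3 and the fluorine-bearing C4 are bonded to each other, and both are now stereocentres.

Read the changes off the two drawings. C3-C4 forms. C8-C1 breaks. C5-C8 rises to a double bond, and C1-C9 rises to a double bond. C3-C5 drops to a single bond, and C9-C4 drops to a single bond. At the saddle point the reacting atoms form a ring of six atoms, and its shape is a boat. The saddle point and the minima on both sides were optimised at B3LYP-D3(BJ)/def2-SVP in the gas phase; every other level is a single point on those geometries.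

What is open, then? How high is the climb at the geometry's own level? What do the other two levels give for it? What does each give for the reaction energy?

A convention comes before any energy: energies are given in electronic energy at B3LYP-D3(BJ)/def2-SVP in the gas phase, unless something else is named, and a barrier is counted from the reactant at its lowest located minimum.

For the climb to the boat saddle point, on the geometries optimised at B3LYP-D3(BJ)/def2-SVP, the saddle point's and those of the minima on both sides, the barrier in electronic energy above the reactant at its lowest located minimum in the gas phase comes to 40.7 kcal/mol at B3LYP-D3(BJ)/def2-SVP, 40.9 kcal/mol at B3LYP-D3(BJ)/def2-TZVP and 44.3 kcal/mol at PBE0-D3(BJ)/def2-SVP.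

Now the two sides of the step. The geometry's own level yields a reaction energy of 1.8 kcal/mol in electronic energy between the separate, relaxed molecules of the two sides at B3LYP-D3(BJ)/def2-SVP in the gas phase. With the other basis set one obtains a reaction energy of 1.4 kcal/mol in electronic energy between the separate, relaxed molecules of the two sides at B3LYP-D3(BJ)/def2-TZVP//B3LYP-D3(BJ)/def2-SVP in the gas phase. The remaining level returns a reaction energy of 2.9 kcal/mol in electronic energy between the separate, relaxed molecules of the two sides at PBE0-D3(BJ)/def2-SVP//B3LYP-D3(BJ)/def2-SVP in the gas phase.

Finally the shifts, in the same order of levels. For the climb, going from B3LYP-D3(BJ)/def2-SVP to B3LYP-D3(BJ)/def2-TZVP//B3LYP-D3(BJ)/def2-SVP, in electronic energy in the gas phase, moves the barrier, counted from the reactant at its lowest located minimum, by 0.2 kcal/mol, which counts as about the same. Then, going from B3LYP-D3(BJ)/def2-SVP to PBE0-D3(BJ)/def2-SVP//B3LYP-D3(BJ)/def2-SVP, in electronic energy in the gas phase, raises the barrier, counted from the reactant at its lowest located minimum, by 3.5 kcal/mol.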